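Let us start with what sits around the ring in `C[C@:5]1(c2cccnc2)[CH:3]=[CH:9][C:4]1=O`. C5 carries a methyl group and a pyridine ring, and it is bonded to C3 and to C4 as well. C4 carries the carbonyl oxygen. C3 and C9 have one hydrogen each and share the ring's double bond. The ring holds four atoms.

Now we put both sides on the board: `C[C@:5]1(c2cccnc2)[CH:3]=[CH:9][C:4]1=O>>C/[C:5](c1cccnc1)=[CH:3]\[CH:9]=[C:4]=O`. As drawn, from left to right, this step is an electrocyclic ring opening of a cyclobutenone to a vinylketene. Reading across, C4-C5 breaks. C3-C5 rises to a double bond, C9-C3 drops to a single bond, and C4-C9 rises to a double bond, which leaves C4 between C9 and the oxygen.

So we have some questions to work through. How far apart are C4 and C5 at the saddle point? What has happened by then to the three bonds around them? What charge do C4 and C5 carry as their bond goes? How high is the climb, and where does the step end?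

Charges are IAO charges and bond orders are Wiberg bond orders in the IAO basis, at B3LYP-D3(BJ)/def2-SVP. In the optimised structures we read C4-C5 at 1.58 Å at the reactant end of the path and, at the saddle point, C4-C5 at 2.15 Å at the transition state. That same structure has C4-C5 with a bond order of 0.37, and C4-C5 has made 62% of its change in bond order. Around the breaking bond, the saddle point holds C4-C9 with a bond order of 1.31, C3-C5 with a bond order of 1.25 and C9-C3 with a bond order of 1.47.

Where between the two ends does this structure lie? The saddle point is late, and along the path the bonds change in one stage.

Next we look at the two carbons of the breaking bond. The calculation places 0.37 e on C4 at the reactant end of the path and 0.39 e on C4 at the transition state. On the other carbon we find -0.02 e on C5 at the reactant end of the path and -0.07 e on C5 at the transition state.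

Now for the height of the climb. Unless the sentence names something else, read every energy as enthalpy at ωB97M-V/def2-TZVP on geometries from B3LYP-D3(BJ)/def2-SVP in the gas phase and every barrier as measured from the minimum at the reactant end of the path. The calculation gives a 26.3 kcal/mol barrier in enthalpy above the minimum at the reactant end of the path at ωB97M-V/def2-TZVP//B3LYP-D3(BJ)/def2-SVP in the gas phase.

Does a surrounding continuum move that barrier? The barrier, counted from the minimum at the reactant end of the path, moves by 0.9 kcal/mol on the way from the gas phase into the SMD (solvation model based on density) continuum model of acetonitrile, at B3LYP-D3(BJ)/def2-SVP, in electronic energy: the two values count as about the same.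

Finally, we come to the far end of the path, where the step closes with a reaction energy of -3.8 kcal/mol in enthalpy between the minima at the two ends of the path at ωB97M-V/def2-TZVP//B3LYP-D3(BJ)/def2-SVP in the gas phase.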